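We start at the board with the step as drawn: `FC(F)(F)/[CH:4]=[CH:7]/[CH:2]=[CH2:9].O=C1OCC[C:5]1=[CH2:8]>>O=C1OCC[C@:5]12[C@@H:4](C(F)(F)F)[CH:7]=[CH:2][CH2:9][CH2:8]2`. The trifluoromethyl group sits on C4, and C9 at the far end of the diene is a bare methylene. On the dienophile, C8 is a methylene too, doubly bonded to C5, and C5 sits in a five-membered ring right next to that ring's ester carbonyl. As drawn, from left to right, this step is a Diels-Alder reaction. Two bonds form, C9-C8 and C4-C5, and the reacting atoms make a ring of six atoms on an exo path. C2-C7 gains double-bond character, while C9-C2, C7-C4 and C8-C5 each drop to a single bond.

From the structures, a forecaster would expect the ester group to lower the dienophile's acceptor orbital. The forecaster reasoned that the trifluoromethyl group would pull electron density out of the diene. It reasoned that the orbital gap would then be wider than for a plain alkyl diene, and that the barrier should sit somewhat above that of a simple diene with the same dienophile. The forecaster argued that joining C4 to the future spiro carbon C5 would add to the barrier. The forecaster expected a strongly downhill step, with two pi bonds becoming two sigma bonds. It expected the quaternary spiro center and the neighbouring trifluoromethyl group to temper that release.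

Now we need an energy, and we fix the convention: unless the sentence names something else, read every energy as electronic energy at ωB97M-V/def2-TZVP on geometries from B3LYP-D3(BJ)/def2-SVP in the gas phase and every barrier as measured from the separated molecules. For the bare electronic energy, the calculation finds a barrier that comes to 18.9 kcal/mol in electronic energy above the separated molecules at ωB97M-V/def2-TZVP//B3LYP-D3(BJ)/def2-SVP in the gas phase. The blind forecast of 23.0 kcal/mol for the barrier in electronic energy above the separated molecules at ωB97M-V/def2-TZVP//B3LYP-D3(BJ)/def2-SVP in the gas phase came out 4.1 kcal/mol too high.

Let us walk along the kinds of energy. Next on the board goes a barrier that comes to 20.7 kcal/mol in electronic energy with zero-point energy above the separated molecules at ωB97M-V/def2-TZVP//B3LYP-D3(BJ)/def2-SVP in the gas phase. Beneath it we write a barrier that comes to 19.9 kcal/mol in enthalpy above the separated molecules at ωB97M-V/def2-TZVP//B3LYP-D3(BJ)/def2-SVP in the gas phase. The first free energy on our list is a barrier that comes to 34.7 kcal/mol in free energy (harmonic, 1 atm) above the separated molecules at ωB97M-V/def2-TZVP//B3LYP-D3(BJ)/def2-SVP in the gas phase. A different treatment of the low modes gives a barrier that comes to 35.3 kcal/mol in free energy (low modes after Grimme, 1 atm) above the separated molecules at ωB97M-V/def2-TZVP//B3LYP-D3(BJ)/def2-SVP in the gas phase. The standard state of a free energy for dissolved molecules is a fixed reference concentration for every species, in place of a fixed pressure. On that footing the harmonic treatment gives a barrier that comes to 32.8 kcal/mol in free energy (harmonic, 1 M) above the separated molecules at ωB97M-V/def2-TZVP//B3LYP-D3(BJ)/def2-SVP in the gas phase. Beside it we put a barrier that comes to 33.4 kcal/mol in free energy (low modes after Grimme, 1 M) above the separated molecules at ωB97M-V/def2-TZVP//B3LYP-D3(BJ)/def2-SVP in the gas phase.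

So far every count has begun at the separated molecules. The two partners also form a complex, and that minimum at the reactant end of the path is a starting point of its own. From there we write a barrier that comes to 23.5 kcal/mol in electronic energy above the complex of the two partners at ωB97M-V/def2-TZVP//B3LYP-D3(BJ)/def2-SVP in the gas phase. The free-energy count from the same minimum stands at a barrier that comes to 26.8 kcal/mol in free energy (low modes after Grimme, 1 M) above the complex of the two partners at ωB97M-V/def2-TZVP//B3LYP-D3(BJ)/def2-SVP in the gas phase.

Where does the step lead? We note a reaction energy that comes to -33.1 kcal/mol in electronic energy between the minima at the two ends of the path at B3LYP-D3(BJ)/def2-SVP in the gas phase. We also write a reaction energy that comes to -36.6 kcal/mol in electronic energy between the minima at the two ends of the path at ωB97M-V/def2-TZVP//B3LYP-D3(BJ)/def2-SVP in the gas phase. The step carries a reaction energy that comes to -47.6 kcal/mol in electronic energy between the separate, relaxed molecules of the two sides at ωB97M-V/def2-TZVP//B3LYP-D3(BJ)/def2-SVP in the gas phase. The blind forecast of -37.0 kcal/mol for the reaction energy in electronic energy between the separate, relaxed molecules of the two sides at ωB97M-V/def2-TZVP//B3LYP-D3(BJ)/def2-SVP in the gas phase came out 10.6 kcal/mol too high.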